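Which bonds have to be made and broken in `c1cc[n:4]cc1.C[C@:8]1(C(F)(F)F)[O:5][O:2]1>>c1cc[n+:4]([O-:5])cc1.C[C:8](C(F)(F)F)=[O:2]`? N4-O5 forms, O5-O2 and O5-C8 break, and O2-C8 rises to a double bond. O5 moves from the ring to N4, and O2 stays on C8 as a carbonyl oxygen.

The step drawn here, read from left to right, is an oxidation of a pyridine at nitrogen to its N-oxide by a dioxirane.

The pyridine `c1ccncc1` offers its ring nitrogen. The dioxirane `CC1(C(F)(F)F)OO1` is a three-membered ring, and its carbon bears a methyl group and a trifluoromethyl group. How high is the saddle point between these partners and the two products, and does that height depend on the way it is counted?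

The question needs a convention before it needs a number. The level is ωB97M-V/def2-TZVP//B3LYP-D3(BJ)/def2-SVP in the gas phase, the energies are given in electronic energy and a barrier is counted from the separated molecules, unless something else is named. For this step the calculation finds a barrier of 12.9 kcal/mol at ωB97M-V/def2-TZVP//B3LYP-D3(BJ)/def2-SVP in the gas phase, in electronic energy, above the separated molecules.

What does the kind of energy do to that figure? With zero-point energy included, the step shows a barrier of 13.1 kcal/mol at ωB97M-V/def2-TZVP//B3LYP-D3(BJ)/def2-SVP in the gas phase, in electronic energy with zero-point energy, above the separated molecules. Enthalpy yields a barrier of 13.1 kcal/mol at ωB97M-V/def2-TZVP//B3LYP-D3(BJ)/def2-SVP in the gas phase, in enthalpy, above the separated molecules.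

And free energy? The harmonic treatment gives the step a barrier of 24.8 kcal/mol at ωB97M-V/def2-TZVP//B3LYP-D3(BJ)/def2-SVP in the gas phase, in free energy (harmonic, 1 atm), above the separated molecules. At B3LYP-D3(BJ)/def2-SVP in the gas phase, free energy (harmonic, 1 atm) in place of electronic energy raises the barrier, counted from the separated molecules, by 11.9 kcal/mol. With the low modes treated after Grimme, the step has a barrier of 25.7 kcal/mol at ωB97M-V/def2-TZVP//B3LYP-D3(BJ)/def2-SVP in the gas phase, in free energy (low modes after Grimme, 1 atm), above the separated molecules.

One choice remains within free energy. A standard state is the reference concentration or pressure of every species at which a free energy is quoted. On the molar footing the harmonic treatment gives a barrier of 22.9 kcal/mol at ωB97M-V/def2-TZVP//B3LYP-D3(BJ)/def2-SVP in the gas phase, in free energy (harmonic, 1 M), above the separated molecules. The Grimme treatment on that footing gives a barrier of 23.8 kcal/mol at ωB97M-V/def2-TZVP//B3LYP-D3(BJ)/def2-SVP in the gas phase, in free energy (low modes after Grimme, 1 M), above the separated molecules.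

From where is the barrier counted? Two partners offer two zeros: the separated molecules and the complex that they form. Counted from the complex of the two partners the barrier in electronic energy at B3LYP-D3(BJ)/def2-SVP in the gas phase is 8.0 kcal/mol higher than counted from the separated molecules. The depth of the complex is no sharp number here: in a double-zeta basis close partners borrow each other's basis functions, and that lowers both the complex and the transition state by a few kcal/mol against the separated molecules.

The complex of the two partners is a starting point of its own. Counted from there, the step has a barrier of 18.2 kcal/mol at ωB97M-V/def2-TZVP//B3LYP-D3(BJ)/def2-SVP in the gas phase, in electronic energy, above the complex of the two partners. The free-energy count from the complex comes to a barrier of 19.1 kcal/mol at ωB97M-V/def2-TZVP//B3LYP-D3(BJ)/def2-SVP in the gas phase, in free energy (low modes after Grimme, 1 atm), above the complex of the two partners.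

Where does the step lead? The step has a reaction energy of -33.4 kcal/mol at ωB97M-V/def2-TZVP//B3LYP-D3(BJ)/def2-SVP in the gas phase, in electronic energy, between the minima at the two ends of the path. The path also shows a reaction energy of -39.3 kcal/mol at B3LYP-D3(BJ)/def2-SVP in the gas phase, in electronic energy, between the minima at the two ends of the path.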